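`CC[N+:8](=[CH2:5])[O-:4].O=C1OC[CH:9]=[CH:7]1>>CC[N:8]1[CH2:5][C@@H:7]2C(=O)OC[C@@H:9]2[O:4]1`

`COC(=O)C[N+:8](=[CH2:5])[O-:4].O=C1OC[CH:9]=[CH:7]1>>COC(=O)C[N:8]1[CH2:5][C@H:7]2C(=O)OC[C@H:9]2[O:4]1`

As drawn, from left to right, either reaction is a 1,3-dipolar cycloaddition of a nitrone to an alkene.

The two structures differ at one position: the group on N8 is ethyl in the ethyl member and (methoxycarbonyl)methyl in the (methoxycarbonyl)methyl member. One reactant of each member is a nitrone: N8 carries a formal positive charge, is double-bonded to the methylene carbon C5 and is single-bonded to O4, which carries a formal negative charge. The partner, identical in the two members, is an unsaturated lactone, a five-membered ring that holds the alkene C7-C9; C7 is bonded to the carbonyl carbon, and C9 to the ring methylene, which is bonded to the ring oxygen. In both reactions C5-C7 forms and O4-C9 forms. C5-N8 drops to a single bond, C7-C9 drops to a single bond, and no bond breaks. The varied group stands on N8, an atom that receives no new bond and is next to C5 and O4, the two nitrone atoms that do. The atom bonded to N8 is a methylene carbon in either member; what differs is attached to that carbon: a methyl group in the ethyl member, a methoxycarbonyl group in the (methoxycarbonyl)methyl member. Each product is bicyclic: a new five-membered ring of O4, N8, C5, C7 and C9 shares C7-C9 with the lactone ring, and N8 is a neutral ring nitrogen that still carries its group.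

At 1.0 kcal/mol or less a gap counts as too close to call; all barriers here are electronic energies in the gas phase; one set of geometries, from B3LYP-D3(BJ)/def2-SVP, serves both levels; for either member a barrier is the height above the separated molecules. The members are compared by their endo transition states, and the exo ones are left out.

At M06-2X/def2-TZVP the calculation gives 9.5 kcal/mol for the ethyl member and 8.3 kcal/mol for the (methoxycarbonyl)methyl member: the (methoxycarbonyl)methyl member has the lower barrier, by 1.2 kcal/mol.

At ωB97M-V/def2-TZVP the barrier is 8.9 kcal/mol for the ethyl member and 7.8 kcal/mol for the (methoxycarbonyl)methyl member; the (methoxycarbonyl)methyl member's is the lower by 1.1 kcal/mol.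

From M06-2X/def2-TZVP to ωB97M-V/def2-TZVP the ethyl member's barrier moves by -0.6 kcal/mol and the (methoxycarbonyl)methyl member's by -0.5 kcal/mol; the (methoxycarbonyl)methyl member's barrier less the ethyl member's makes a gap of -1.2 kcal/mol before the change and of -1.1 kcal/mol after, a move of 0.1 kcal/mol.

Among 268 counted pairs that 330 reactions of the class form, the sizes of the moves have these medians: 0.7 kcal/mol for a barrier, 0.2 kcal/mol for a gap; for eight of ten gaps the move is 0.5 kcal/mol or less; of the 170 pairs whose gap is called at M06-2X/def2-TZVP, the order at ωB97M-V/def2-TZVP is the same in 159, the reverse in none and too close to call in 11; this pair is among those counted.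

When a further pair of the class is taken up, the gap at M06-2X/def2-TZVP stands for the gap at ωB97M-V/def2-TZVP, give or take 0.5 kcal/mol in eight cases of ten; a barrier by itself moves by 0.7 kcal/mol in the median, at least twice as far as a gap (0.2 kcal/mol); the 0.5 kcal/mol comes from the spread of the gaps' moves and says nothing of the error of either level.

Here the gap moves by 0.1 kcal/mol, which is within the allowance of 0.5 kcal/mol; the (methoxycarbonyl)methyl member has the lower barrier at M06-2X/def2-TZVP and at ωB97M-V/def2-TZVP alike: the order holds.

How often such an estimate holds was counted on some computed cases of the class; for further cases it may hold less often.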